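Start with the groups on the reacting atoms in `[N-:7]=[N+:6]=[O:3].CC(C)C[C:9]1=[CH:2]CCC1>>CC(C)C[C@@:9]12CCC[C@@H:2]1[O:3][N:6]=[N:7]2`. C9 carries the isobutyl group and sits in a ring of five carbons. Its neighbour C2, in the same ring, carries one hydrogen. The other partner is a chain of three atoms, N7, N6 and O3, with no substituent anywhere. The step drawn here, read from left to right, is a 1,3-dipolar cycloaddition of nitrous oxide to an alkene. What must change? Two bonds form, O3-C2 and N7-C9, so a new ring closes onto the old one. C2-C9 drops to a single bond, and O3-N6 drops to a single bond as well.

How high should the climb be, judging from the structures alone? The forecaster reasoned that nitrous oxide was a very stable small molecule with tightly held pi electrons. It reasoned that such a molecule would be reluctant to rehybridize, and that this would push the barrier upward. The forecaster thought that the ring carbons of the alkene would accept pyramidalization a little more easily than those of an open-chain alkene. And the energy of the whole step? The forecaster expected that gaining two sigma bonds at the cost of two pi bonds would normally be strongly downhill. It argued that the weak nitrogen-oxygen single bond in the bicyclic product would cost energy, and that the dipole would give up stabilisation too. The forecaster concluded that the step would release less than that normal amount.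

Now to the calculation. Before any energy, fix the terms: the level is ωB97M-V/def2-TZVP//B3LYP-D3(BJ)/def2-SVP in the gas phase, the energies are given in electronic energy and a barrier is counted from the separated molecules, unless something else is named. The calculation finds a 26.7 kcal/mol barrier in electronic energy above the separated molecules at ωB97M-V/def2-TZVP//B3LYP-D3(BJ)/def2-SVP in the gas phase. The blind forecast of 27.0 kcal/mol for the barrier in electronic energy above the separated molecules at ωB97M-V/def2-TZVP//B3LYP-D3(BJ)/def2-SVP in the gas phase was 0.3 kcal/mol too high, which counts as a hit.

From where do you count? The reactant end of the path is a complex of the two partners, a minimum of its own. Count from there and you reach a 30.2 kcal/mol barrier in electronic energy above the complex of the two partners at ωB97M-V/def2-TZVP//B3LYP-D3(BJ)/def2-SVP in the gas phase. Counted from the complex of the two partners the barrier in electronic energy at B3LYP-D3(BJ)/def2-SVP in the gas phase is 4.7 kcal/mol higher than counted from the separated molecules. The depth of the complex is no sharp number here: in a double-zeta basis close partners borrow each other's basis functions, and that lowers both the complex and the transition state by a few kcal/mol against the separated molecules.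

Now keep the structures and change the method. One set of structures, the saddle point and the minima on both sides as optimised at B3LYP-D3(BJ)/def2-SVP, gives a barrier in electronic energy above the separated molecules in the gas phase of 21.4 kcal/mol at B3LYP-D3(BJ)/def2-SVP, 19.5 kcal/mol at B3LYP-D3(BJ)/6-31G(d), 29.9 kcal/mol at ωB97X-D/def2-TZVP and 26.7 kcal/mol at ωB97M-V/def2-TZVP. Take the shifts one at a time, each against the level of the geometry. From B3LYP-D3(BJ)/def2-SVP to ωB97X-D/def2-TZVP//B3LYP-D3(BJ)/def2-SVP the barrier, counted from the separated molecules, rises by 8.5 kcal/mol; both barriers are in electronic energy in the gas phase. From B3LYP-D3(BJ)/def2-SVP to B3LYP-D3(BJ)/6-31G(d)//B3LYP-D3(BJ)/def2-SVP the barrier, counted from the separated molecules, falls by 1.9 kcal/mol; both barriers are in electronic energy in the gas phase.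

Last, put a continuum around the molecules. The barrier, counted from the separated molecules, moves by 0.3 kcal/mol on the way from the gas phase into a conductor-like polarizable continuum model of acetonitrile, at B3LYP-D3(BJ)/def2-SVP, in electronic energy: the two values count as about the same. Beside that, the barrier, counted from the separated molecules, falls by 1.4 kcal/mol on the way from the gas phase into the SMD (solvation model based on density) continuum model of acetonitrile, at B3LYP-D3(BJ)/def2-SVP, in electronic energy. The barrier, counted from the separated molecules, moves by 0.1 kcal/mol on the way from the gas phase into a conductor-like polarizable continuum model of toluene, at B3LYP-D3(BJ)/def2-SVP, in electronic energy: the two values count as about the same. Beside that one, the barrier, counted from the separated molecules, moves by 0.5 kcal/mol on the way from the gas phase into the SMD (solvation model based on density) continuum model of toluene, at B3LYP-D3(BJ)/def2-SVP, in electronic energy: the two values count as about the same.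

Where does the step lead? It ends with a reaction energy that comes to -15.7 kcal/mol in electronic energy between the separate, relaxed molecules of the two sides at ωB97M-V/def2-TZVP//B3LYP-D3(BJ)/def2-SVP in the gas phase. The blind forecast of -15.0 kcal/mol for the reaction energy in electronic energy between the separate, relaxed molecules of the two sides at ωB97M-V/def2-TZVP//B3LYP-D3(BJ)/def2-SVP in the gas phase was 0.7 kcal/mol too high, which counts as a hit. The path itself has a reaction energy that comes to -11.7 kcal/mol in electronic energy between the minima at the two ends of the path at ωB97M-V/def2-TZVP//B3LYP-D3(BJ)/def2-SVP in the gas phase. The same path also shows a reaction energy that comes to -5.5 kcal/mol in electronic energy between the minima at the two ends of the path at B3LYP-D3(BJ)/def2-SVP in the gas phase.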